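What does the step `C[N+:8](C)([C@@H:2](c1ccccc1Cl)[CH:6]=[CH2:7])[O-:4]>>C[N:8](C)[O:4][CH2:7]/[CH:6]=[CH:2]\c1ccccc1Cl` do to its bonds, and what stands at its reacting atoms?

On the left side, C2 bears an ortho-chlorophenyl ring and a vinyl group made up of C6 and C7, while N8 bears two methyl groups and O4. N8 carries a formal positive charge and O4 a formal negative charge.

The step drawn here, read from left to right, is a [2,3]-Meisenheimer rearrangement of an allylic amine oxide.

The reactant is a single neutral molecule whose two formal charges stand on directly bonded atoms. The product is also a single neutral molecule, now with no formal charges: O4 links the dimethylamino nitrogen N8 to a three-carbon chain, and the chlorophenyl ring stands at the C2 end of that chain.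

On the product side, the new bond is C7-O4, between the terminal methylene carbon of the vinyl group and the oxygen. The bond that is gone is C2-N8, between the ring-bearing carbon and the nitrogen. Within the chain, C7-C6 drops to a single bond and C6-C2 rises to a double bond. C7 is now a methylene carbon bonded to oxygen.

C2 is a stereocentre on the left and an alkene carbon on the right, where the stereocentre is gone. The new double bond is drawn Z, with C7 and the ring on the same side.

A reaction energy here is the product side's energy less the reactant side's, taken between the reactant and the product, each at its lowest located minimum; everything here is at B3LYP-D3(BJ)/def2-SVP in the gas phase, the geometries and harmonic frequencies too; in this class one molecule becomes another; free energies are for ideal gases at 298.15 K, each species at 1 atm; the entropy term of a correction is minus that temperature times the change of entropy, so a loss of entropy gives it a plus sign.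

This step's reaction energy is -17.0 kcal/mol in electronic energy and -17.5 kcal/mol in free energy: a correction of -0.5 kcal/mol.

The number of molecules stays the same, so translation and nearly all rotation carry over: the entropy term alone comes to -0.8 kcal/mol; beside the entropy term stands +0.3 kcal/mol of zero-point energy and thermal enthalpy.

Leaving the class aside and counting all 17,607 computed steps in which one molecule becomes another, none larger than 26 non-hydrogen atoms, +0.1 kcal/mol is the median correction, and from -1.6 kcal/mol to +3.1 kcal/mol lie four in five; for any such step of a class not counted here the rule by the count of molecules lets the electronic reaction energy stand as the estimate; margin 3.0 kcal/mol.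

Among 91 counted steps of this class the median correction is -1.8 kcal/mol; -2.5 kcal/mol to -1.0 kcal/mol holds four in five; the step told here stands over that range.

For a further step of the class: take 1.8 kcal/mol off its electronic reaction energy to obtain the one in free energy; margin 0.8 kcal/mol (how far that range reaches from its median: at least four in five of the counted steps stay within that margin); what the margin covers is the correction's spread, not the error of a reaction energy.

Worked on this step, the rule by the count of molecules keeps -17.0 kcal/mol; the calculation has -17.5 kcal/mol; the two lie 0.5 kcal/mol apart, inside the count's margin of 3.0 kcal/mol.

With the class's median instead, -17.0 kcal/mol less 1.8 kcal/mol makes -18.8 kcal/mol, 1.3 kcal/mol away from the computed -17.5 kcal/mol, outside the class's margin of 0.8 kcal/mol; on this step the rule by the count of molecules is the closer of the two.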